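`CC(=O)[C:4]#[N+:6][N-:3]C.CO[C:7]#[CH:1]`

Two bonds have to be made: C4-C7 forms and N3-C1 forms. No bond is marked as breaking. The two molecules are `CC(=O)[C:4]#[N+:6][N-:3]C` and `CO[C:7]#[CH:1]`. In the former, C4 carries the acetyl group and is triply bonded to the positively charged N6, which in turn is bonded to the negatively charged N3 with its methyl group. In the latter, C7 carries the methoxy group and C1 a hydrogen atom. C4, N6 and N3 are linked in a chain and C7 is joined to C1, so the two new bonds close a ring, and the product `CO[c:7]1[c:4](C(C)=O)[n:6][n:3](C)[cH:1]1` is drawn with five ring atoms. How high is the saddle point of this step? The question has no meaning until further ones are settled. From which starting point is the height counted? At which level of theory are the energies evaluated? A convention is needed: what follows is electronic energy at ωB97M-V/def2-TZVP on geometries from B3LYP-D3(BJ)/def2-SVP in the gas phase wherever nothing else is named, with each barrier counted from the separated molecules. Under it the calculation gives a barrier of 9.3 kcal/mol in electronic energy above the separated molecules at ωB97M-V/def2-TZVP//B3LYP-D3(BJ)/def2-SVP in the gas phase. What does the same saddle point come to from another starting point? The computed answer is a barrier of 13.6 kcal/mol in electronic energy above the complex of the two partners at ωB97M-V/def2-TZVP//B3LYP-D3(BJ)/def2-SVP in the gas phase. How far apart do the two zeros lie? Here counted from the complex of the two partners the barrier in electronic energy at B3LYP-D3(BJ)/def2-SVP in the gas phase is 5.9 kcal/mol higher than counted from the separated molecules. One caution: in a basis of this size each partner borrows the other's basis functions once the two are close, which lowers the complex and the transition state by a few kcal/mol against the separated molecules (basis-set superposition). What do other levels make of the same geometries? Side by side, the barrier in electronic energy above the separated molecules in the gas phase, always with the saddle point and the minima on both sides as optimised at B3LYP-D3(BJ)/def2-SVP, comes to 5.5 kcal/mol at B3LYP-D3(BJ)/def2-SVP, 9.4 kcal/mol at M06-2X/6-311+G(d,p), 11.6 kcal/mol at M06-2X/def2-TZVP and 9.3 kcal/mol at ωB97M-V/def2-TZVP. How large is each shift? For one basis set, in electronic energy in the gas phase, the change from B3LYP-D3(BJ)/def2-SVP to M06-2X/6-311+G(d,p)//B3LYP-D3(BJ)/def2-SVP raises the barrier, counted from the separated molecules, by 3.9 kcal/mol. For the other basis set with the same functional, in electronic energy in the gas phase, the change from B3LYP-D3(BJ)/def2-SVP to M06-2X/def2-TZVP//B3LYP-D3(BJ)/def2-SVP raises the barrier, counted from the separated molecules, by 6.1 kcal/mol.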